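`CC(=O)OC[C:2]1=[CH:7][C@H:4](C)[S:3](=O)(=O)[CH2:8]1`

Two bonds have to break, C4-S3 and C8-S3, and none forms. In the same step C4-C7 rises to a double bond, C2-C8 rises to a double bond, and C7-C2 drops to a single bond. The whole change, with labels on the reacting atoms, reads `CC(=O)OC[C:2]1=[CH:7][C@H:4](C)[S:3](=O)(=O)[CH2:8]1>>CC(=O)OC[C:2](/[CH:7]=[CH:4]/C)=[CH2:8].O=[S:3]=O`.

The starting material is `CC(=O)OCC1=C[C@H](C)S(=O)(=O)C1`, a cyclic sulfone with a five-membered ring of one sulfur and four carbons. Labelled, it is `CC(=O)OC[C:2]1=[CH:7][C@H:4](C)[S:3](=O)(=O)[CH2:8]1`. Walking round the ring from the sulfur, S3 carries two oxygens and is joined to C4 and C8. C4 is a stereocentre and carries a methyl group and one hydrogen. C4 is joined to C7, a ring carbon with one hydrogen and no other group. C7 is doubly bonded to C2, and C2 carries the ring's second group, an acetoxymethyl side chain: a methylene joined through oxygen to an acetyl group. C8 is a plain ring methylene, which closes the ring between C2 and S3.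

Two products come out of this step. The sulfur leaves with both its oxygens as sulfur dioxide, `O=S=O`. The five carbons and the side chain stay in one open-chain molecule, the diene `[CH2:8]=[C:2](/[CH:7]=[CH:4]/C)COC(C)=O`. In it, C8 is a terminal methylene on C2, and C2 still holds the acetoxymethyl side chain, with the ester group as drawn in the starting material. C7 links C2 to C4, and C4 now ends the diene with its methyl group. The alkene at C4 is drawn in the (E) form, with the methyl group and C2 on opposite sides.

36 reactions that we have computed ourselves make up a card of this reaction's class: each, as drawn, a cheletropic loss of sulfur dioxide from a 3-sulfolene to a diene, each with a path that joins its two ends; all of them are computed here along the path that forms the new stereogenic double bond in the (E) form, start from a 3-sulfolene with groups at position 2 or 5 and at position 3 or 4, and vary in the group on a double-bond carbon of 3-sulfolene, with a fixed methyl group on the saturated ring carbon on the far side of the double bond. Energies are electronic energies at ωB97M-V/def2-TZVP//B3LYP-D3(BJ)/def2-SVP in the gas phase; a barrier counts from the minimum at the reactant end of the path. From 31.3 kcal/mol to 33.3 kcal/mol run the middle eight tenths of the card's barriers; the median of all is 32.4 kcal/mol. Tried on its own members, each left out in turn, the median of the others misses the calculated barrier by 0.7 kcal/mol on the mean; 97% of these estimates lie within two kcal/mol. The card's estimate for this reaction, made without it, comes to 32.5 kcal/mol. Computed for this reaction itself, the barrier is 30.8 kcal/mol. Among the card's barriers this one lies under the lower end of the span that holds eight of ten. The estimate came out 1.7 kcal/mol too high, a miss larger than the card's mean error of 0.7 kcal/mol. At the saddle point, C4-S3 measures 2.42 Å to 2.48 Å in eight of ten of the card's reactions, 2.46 Å by the card's estimate and 2.40 Å in the calculation; C8-S3 measures 2.10 Å to 2.20 Å in eight of ten of the card's reactions, 2.14 Å by the card's estimate and 2.22 Å in the calculation. By how far its bonds have changed, this is a central transition state.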